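`[CH2:1]=[S+:4][O-:6].C[C:2](C)=[CH:5]c1ccncc1>>C[C:2]1(C)[CH2:1][S:4][O:6][C@@H:5]1c1ccncc1`

`[CH2:1]=[S+:4][O-:6].C[C:2](C)=[CH:5]c1ncco1>>C[C:2]1(C)[CH2:1][S:4][O:6][C@@H:5]1c1ncco1`

As drawn, from left to right, either reaction is a 1,3-dipolar cycloaddition of a sulfine (a thiocarbonyl oxide) to an alkene.

The sulfine is the same molecule in both reactions: the methylene carbon C1 is double-bonded to S4, and S4, with a formal positive charge, carries O6, with a formal negative charge. The alkene keeps one frame as well: C2 bears two methyl groups and is double-bonded to C5, which bears one hydrogen and the varied group. In the 4-pyridyl member and the oxazol-2-yl member alike, two bonds form, C1-C2 and O6-C5. As drawn, no bond breaks. C1-S4 drops to a single bond. C2-C5 drops to a single bond. S4-O6 is drawn as a single bond on both sides of the arrow. The one change is the group on C5, and C5 is an atom of the new O6-C5 bond, so the group stands directly on a reacting atom. In the 4-pyridyl member it is a six-membered ring with one nitrogen, joined to C5 through the ring carbon opposite that nitrogen. In the oxazol-2-yl member it is a five-membered ring with one nitrogen and one oxygen, joined to C5 through the ring carbon between those two atoms. Each product is a saturated five-membered ring of C1, C2, C5, O6 and S4, with the two methyl groups on C2 and the varied group on C5.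

The two barriers have the same kind of zero: the separated molecules; which barrier is the lower is said only for gaps over 1.0 kcal/mol; every barrier below is an electronic energy in the gas phase; no structure is optimised anew for either level: the geometries are those of B3LYP-D3(BJ)/def2-SVP. At B3LYP-D3(BJ)/def2-SVP the calculation gives 11.2 kcal/mol for the 4-pyridyl member and 8.5 kcal/mol for the oxazol-2-yl member; the gap is 2.7 kcal/mol, and the lower barrier is the oxazol-2-yl member's. The 4-pyridyl member comes to a barrier of 23.2 kcal/mol at ωB97M-V/def2-TZVP, the oxazol-2-yl member to one of 20.6 kcal/mol; between the two lies a gap of 2.6 kcal/mol, the oxazol-2-yl member being the lower. Going from B3LYP-D3(BJ)/def2-SVP to ωB97M-V/def2-TZVP, the barrier of the 4-pyridyl member moves by +12.0 kcal/mol, that of the oxazol-2-yl member by +12.1 kcal/mol; taken as the oxazol-2-yl member's barrier less the 4-pyridyl member's, the gap is -2.7 kcal/mol at B3LYP-D3(BJ)/def2-SVP and -2.6 kcal/mol at ωB97M-V/def2-TZVP, a move of 0.1 kcal/mol. Among 436 counted pairs that 356 reactions of the class form, 11.6 kcal/mol is the median size of a barrier's move and 0.7 kcal/mol that of a gap's; eight of ten gaps move by 1.1 kcal/mol or less; among the 297 pairs with a called gap at B3LYP-D3(BJ)/def2-SVP the order is the same at ωB97M-V/def2-TZVP for 249, the other way round for none and too close to call for 48; this pair is among those counted. With a further pair of the class in view, the gap at B3LYP-D3(BJ)/def2-SVP stands for the gap at ωB97M-V/def2-TZVP, give or take 1.1 kcal/mol in eight cases of ten; a single barrier is another matter: its median move, 11.6 kcal/mol, is at least twice the gap's, 0.7 kcal/mol; these numbers leave aside how near either level comes to the truth. For this pair the gap's move is 0.1 kcal/mol: within the 1.1 kcal/mol that covers eight cases of ten; the oxazol-2-yl member has the lower barrier at B3LYP-D3(BJ)/def2-SVP and at ωB97M-V/def2-TZVP alike: the order holds.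

How often such an estimate holds was counted on some computed cases of the class; for further cases it may hold less often.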